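Four bonds are at stake in `Fc1cccc([CH2:4][OH:3])c1.C/[CH:1]=[N:6]/C>>Fc1cccc([CH:4]=[O:3])c1.C[CH2:1][NH:6]C`: H4-C1 and H3-N6 have to form, while H4-C4 and O3-H3 have to break. In the alcohol `[OH:3][CH2:4]c1cccc(F)c1`, H4 is bonded to C4 and H3 to O3. In the imine `C/[CH:1]=[N:6]/C`, C1 and N6 are the doubly bonded pair that has to take up both hydrogens. At the far end, C4-O3 rises to a double bond in `O=Cc1cccc(F)c1`, and C1-N6 drops to a single bond in `CCNC`. As drawn, from left to right, this step is an uncatalysed transfer of two hydrogens from an alcohol to an imine.

What has to be known about this step? Between these two ends lies one saddle point, yet a sceptic wants to hear what "its barrier" refers to. How high is it, and counted from where? Does the number stay put when the energy method changes on identical structures? What do surroundings do to it? And where does the path end?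

A height means nothing until its terms are fixed, and here energies are given in electronic energy at ωB97M-V/def2-TZVP//B3LYP-D3(BJ)/def2-SVP in the gas phase, unless something else is named, and a barrier is counted from the separated molecules. On those terms, the calculation arrives at a barrier in electronic energy above the separated molecules at ωB97M-V/def2-TZVP//B3LYP-D3(BJ)/def2-SVP in the gas phase that comes to 26.3 kcal/mol.

Is that the only number this saddle point can carry? Set side by side, keeping the structures of the saddle point and of the minima on both sides as B3LYP-D3(BJ)/def2-SVP gave them, the barrier in electronic energy above the separated molecules in the gas phase is 15.7 kcal/mol at B3LYP-D3(BJ)/def2-SVP, 14.6 kcal/mol at PBE0-D3(BJ)/def2-SVP, 23.6 kcal/mol at ωB97X-D/6-311+G(d,p), 24.3 kcal/mol at ωB97X-D/def2-TZVP and 26.3 kcal/mol at ωB97M-V/def2-TZVP.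

How far does each stand from the level that supplied the geometries? Taking them in that order, going from B3LYP-D3(BJ)/def2-SVP to PBE0-D3(BJ)/def2-SVP//B3LYP-D3(BJ)/def2-SVP, in electronic energy in the gas phase, lowers the barrier, counted from the separated molecules, by 1.1 kcal/mol. Next in the list, going from B3LYP-D3(BJ)/def2-SVP to ωB97X-D/6-311+G(d,p)//B3LYP-D3(BJ)/def2-SVP, in electronic energy in the gas phase, raises the barrier, counted from the separated molecules, by 7.9 kcal/mol. Then going from B3LYP-D3(BJ)/def2-SVP to ωB97X-D/def2-TZVP//B3LYP-D3(BJ)/def2-SVP, in electronic energy in the gas phase, raises the barrier, counted from the separated molecules, by 8.6 kcal/mol.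

One question about the barrier remains open: what does a continuum around the molecules do to it? With one model of the polar nitrile solvent, going from the gas phase to a conductor-like polarizable continuum model of acetonitrile at B3LYP-D3(BJ)/def2-SVP, in electronic energy, raises the barrier, counted from the separated molecules, by 1.1 kcal/mol. With a second model of that solvent, going from the gas phase to the SMD (solvation model based on density) continuum model of acetonitrile at B3LYP-D3(BJ)/def2-SVP, in electronic energy, moves the barrier, counted from the separated molecules, by 0.9 kcal/mol, which counts as about the same. The other solvent gets the same two-model test. In the first of the two, going from the gas phase to a conductor-like polarizable continuum model of toluene at B3LYP-D3(BJ)/def2-SVP, in electronic energy, moves the barrier, counted from the separated molecules, by 0.7 kcal/mol, which counts as about the same. In the second, going from the gas phase to the SMD (solvation model based on density) continuum model of toluene at B3LYP-D3(BJ)/def2-SVP, in electronic energy, moves the barrier, counted from the separated molecules, by 0.7 kcal/mol, which counts as about the same.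

That leaves the destination of the step, the energy of one end of the path against the other. The path shows a reaction energy of -0.3 kcal/mol in electronic energy between the minima at the two ends of the path at B3LYP-D3(BJ)/def2-SVP in the gas phase. The step has a reaction energy of 0.8 kcal/mol in electronic energy between the minima at the two ends of the path at ωB97M-V/def2-TZVP//B3LYP-D3(BJ)/def2-SVP in the gas phase.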